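I write down `N#[C:13][CH2:1][C:9](=O)[O:2]O>>O=[C:9]=[CH2:1].N#[C:13][O:2]O` and next to it `C[CH:8]([C:7](=O)[NH:14]O)[CH:4](C)[CH3:5]>>C[CH:8]=[C:7]=O.C[CH:4]=[CH2:5].O[NH2:14]`. Which has the higher barrier in electronic energy, the split of the cyano peroxy acid into ketene and a cyano hydroperoxide or the split of the branched hydroxamic acid into methylketene, propene and hydroxylamine, and what is left of the gap between them in free energy?

I start with the first reaction. The reactant is `N#[C:13][CH2:1][C:9](=O)[O:2]O`. It is a peroxy acid. I walk along the chain. A nitrile nitrogen is triply bonded to C13. C13 is joined to the methylene carbon C1. C1 is joined to the carbonyl carbon C9. C9 bears a doubly bonded oxygen and the singly bonded O2. O2 bears the hydroxyl oxygen, and there the chain ends. C13, C1, C9 and O2 stand in a row, with C13 and O2 at its two ends.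

Now the changes. C1-C13 breaks. C9-O2 breaks. O2-C13 forms. I commit: two bonds break and one forms. C1-C9 rises to a double bond. The new bond joins the two ends of the row, and the reacting atoms form a ring of four atoms at the saddle point. What do I hold at the end? `O=[C:9]=[CH2:1]` is ketene: the methylene C1 is doubly bonded to C9, and C9 keeps its oxygen. `N#[C:13][O:2]O` carries the cyano carbon C13 on O2, and the hydroxyl oxygen still sits on O2. The cyano group has moved from carbon to oxygen. The hydroperoxy group has left the carbonyl carbon. The nitrile triple bond, the oxygen-oxygen bond and all three bonds to hydrogen are drawn alike on both sides.

The second reaction comes next. The reactant is `C[CH:8]([C:7](=O)[NH:14]O)[CH:4](C)[CH3:5]`, a hydroxamic acid with a branched alkyl chain. The carbonyl carbon is C7. C7 bears a doubly bonded oxygen and N14. N14 bears one hydrogen and a hydroxyl group. On its other side C7 is joined to C8. C8 bears a methyl group, one hydrogen and C4. C4 bears a methyl group, one hydrogen and the methyl carbon C5. H5 is one of the hydrogens on C5. I trace the loop: H5, C5, C4, C8, C7, N14.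

Again the changes. C5-H5 breaks. C8-C4 breaks. N14-C7 breaks. N14-H5 forms. I commit: three bonds break and one forms. C4-C5 rises to a double bond. C8-C7 rises to a double bond. The reacting atoms form a ring of six atoms at the saddle point. Three fragments come out. `C[CH:8]=[C:7]=O` is methylketene, with C8 doubly bonded to C7. `C[CH:4]=[CH2:5]` is propene, with C4 doubly bonded to C5. `O[NH2:14]` is hydroxylamine, and its nitrogen N14 now holds the former H5 beside the hydrogen it had.

I put the drawings next to each other. In each reactant a carbonyl carbon carries a heteroatom, and that heteroatom carries a hydroxyl group. In each the carbonyl carbon lets go of that heteroatom. In each the carbon next to the carbonyl lets go of a carbon substituent. In each a ketene is left, and the changing bonds close a ring. There the likeness ends. The heteroatom is an oxygen in the peroxy acid and a nitrogen in the hydroxamic acid. What travels to it is a cyano carbon in one drawing and a hydrogen in the other. The peroxy acid gives two fragments. The hydroxamic acid gives three, an alkene among them. One chain ends in a nitrile, the other is all alkyl. The two differ in many places. Reading the two drawings against each other, one or more of the bonds that form or break in the second reaction end at a hydrogen atom, in the first reaction none does; both start from one molecule and end as more than one.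

All barriers here stand at ωB97M-V/def2-TZVP on geometries from B3LYP-D3(BJ)/def2-SVP in the gas phase; each barrier is counted from the minimum at the reactant end of the path. Zero-point and thermal terms come from a frequency calculation at B3LYP-D3(BJ)/def2-SVP, at 298.15 K. From electronic energy to free energy, the first reaction's barrier in kcal/mol reads 79.5 (electronic energy), 76.9 (zero-point energy added), 76.8 (enthalpy), 76.8 (free energy, harmonic, 1 atm), 77.1 (free energy, low modes after Grimme, 1 M). For the second reaction, in kcal/mol: 83.2 in electronic energy, 78.0 with zero-point energy, 78.0 as an enthalpy, 78.1 as a free energy (harmonic, 1 atm), 78.0 as a free energy (low modes after Grimme, 1 M). From 1 atm to 1 M neither free-energy barrier moves: in each reaction one species becomes one saddle point. What is left of the last step once the standard state is set aside, about +0.2 in the first reaction and about -0.1 kcal/mol in the second, is the low modes' treatment after Grimme.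

For my cyano peroxy acid, with its ring of C13, C1, C9 and O2, the calculation finds that the first reaction's zero-point step, -2.6 kcal/mol, lies between the first and the last tenth of the 2,894 reactions from one molecule with no hydrogen among the atoms whose bonds form or break, whose changing bonds close a ring of four: median -1.9, first and last tenth -3.3 and -0.8 kcal/mol. My hydroxamic acid hands H5 from C5 to N14, and among the 624 reactions from one molecule, where a hydrogen goes from carbon to nitrogen, the zero-point step has a median of -3.9 and its first and last tenth at -4.9 and -3.1 kcal/mol: the second reaction's, -5.2 kcal/mol, lies below the first. Set side by side, peroxy acid against hydroxamic acid, adding zero-point energy moves the second reaction's barrier by -5.2 and the first reaction's by -2.6 kcal/mol: the second reaction's step is the lower by 2.6 kcal/mol. I count the bonds to hydrogen off the drawings, three in the peroxy acid and thirteen in the hydroxamic acid, and I keep an eye on C5-H5, which breaks: the first reaction has three modes above 2,500 cm-1 in the reactant and three at the saddle point; the second has thirteen and twelve; in both the first count equals the number of bonds to hydrogen atoms; C5-H5, the one bond to hydrogen that breaks in the second reaction, stands beside one such mode that is missing at its saddle point; the first reaction has no bond to hydrogen that breaks and keeps every such mode. Hydrogen stretches on one side, everything else on the other, and in the calculation the first reaction's zero-point step has -0.7 from the modes above 2,500 cm-1 and -1.9 kcal/mol from all other modes together, the second's -4.2 and -1.0 kcal/mol: the part of the modes above 2,500 cm-1 is the lower in the second reaction, by 3.5 kcal/mol. My pair puts a hydrogen shift beside a cyano shift, and in this pair, as in 78 of 100 of its kind, the lower zero-point step is that of the reaction with a hydrogen among the atoms whose bonds form or break. The modes above 2,500 cm-1 are the stretches of the bonds to hydrogen; in the second reaction the one such bond that breaks has no stretch of that kind at the saddle point: it has become the motion over the barrier, which carries no zero-point energy: so the second reaction's barrier with zero-point energy falls. Back to the question I opened with, peroxy acid against hydroxamic acid: in electronic energy the second reaction's barrier is the higher by 3.7 kcal/mol; in free energy (low modes after Grimme, 1 M) the two lie within 1.0 kcal/mol of each other: the gap has closed to within that mark.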